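`Fc1cc(F)cc(CC[S@H+:4][SiH2-:8])c1`

The reacting atoms are S4 and Si8, and the groups on them can be read off the reaction as drawn: `Fc1cc(F)cc(CC[S@H+:4][SiH2-:8])c1>>Fc1cc(F)cc(CC[S:4][SiH3:8])c1`. The step drawn here, read from left to right, is a shift of a hydrogen from sulfur to silicon in the Lewis adduct of a silylene with a single thiol molecule, the second half of the insertion into the S-H bond, computed in the gas phase. In the reactant S4 has three neighbours, namely H4, Si8 and a methylene carbon, and it carries the formal positive charge. Si8 carries the formal negative charge, and besides S4 its neighbours are two unnamed hydrogens. The methylene carbon on S4 is joined to a second methylene group, and that group is attached to a benzene ring. The ring bears two fluorine atoms, each meta to the chain and meta to the other. The Si8-H4 bond forms and the S4-H4 bond breaks. In the product S4 is neutral, with Si8 and the methylene carbon as its two neighbours. Si8 is also neutral, and its four neighbours are S4, H4 and the two unnamed hydrogens. Every barrier is taken from the reactant at its lowest located minimum; all barriers rest on electronic energies from B3LYP-D3(BJ)/def2-SVP; the geometries are those optimised in the gas phase, and a solvent model enters by single-point energies on them. This step's barrier is 17.1 kcal/mol in the gas phase and 18.9 kcal/mol in a conductor-like polarizable continuum model of toluene; the shift with the change of medium is +1.8 kcal/mol. In the class as counted, 141 steps, a median shift of +2.0 kcal/mol is found, and a span of +1.5 kcal/mol to +2.4 kcal/mol for eight of ten; this step is one of the counted; it lies within that span. When a further step of the class is taken up, the class's rule gives that step's barrier in the conductor-like model of toluene as the one in the gas phase plus 2.0 kcal/mol, plus or minus 0.5 kcal/mol (so far does the span reach from its median); no error of a continuum model is in that margin, only the spread of the shift. Worked through for this step, 17.1 kcal/mol plus 2.0 kcal/mol equals 19.1 kcal/mol; in the conductor-like model of toluene the calculation finds 18.9 kcal/mol; the two lie 0.2 kcal/mol apart, inside the margin; the barrier in the gas phase, left as it is, lies 1.8 kcal/mol from the value computed in the conductor-like model of toluene.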